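The bonds to be made and broken are all in this reaction: `CO[C:9]1=[CH:4][C@H:3](c2ccccc2)[S:5](=O)(=O)[CH2:6]1>>CO[C:9](/[CH:4]=[CH:3]/c1ccccc1)=[CH2:6].O=[S:5]=O`. As drawn, from left to right, this step is a cheletropic loss of sulfur dioxide from a 3-sulfolene to a diene. C3-S5 breaks and C6-S5 breaks, and those are the two bonds that tie S5 into the ring. C3-C4 rises to a double bond, C9-C6 rises to a double bond, and C4-C9 drops to a single bond. No two atoms that are apart in the reactant become bonded: what gets made here is double-bond character between neighbours. The reactant is a five-membered ring of four carbons and one sulfur, running C9, C4, C3, S5, C6 and back to C9. C9 and C4 share the one carbon-carbon double bond of the ring as drawn. C9 bears a methoxy group, and C4 a single hydrogen. C3 is a stereocentre, bonded to S5, C4, a phenyl group and a hydrogen. S5 is a sulfone sulfur, with two oxygens on it beside its bonds to C3 and C6. C6 is a methylene between S5 and C9, the one ring carbon with two hydrogens. No hydrogen changes place: C3 and C4 keep one each, and C6 keeps two. The sulfur leaves as `O=[S:5]=O`, S5 with its two oxygens and nothing else. What remains is the open chain `[CH2:6]=[C:9](/[CH:4]=[CH:3]/c1ccccc1)OC`: C6 is now a terminal methylene on C9, which holds the methoxy group, and C3 bears the phenyl group on a double bond drawn trans, its stereocentre gone. Counted from the reactant at its lowest located minimum: electronic energies, gas phase, geometries from B3LYP-D3(BJ)/def2-SVP throughout. The barrier of this step: 27.7 kcal/mol at M06-2X/def2-TZVP; 29.9 kcal/mol at ωB97M-V/def2-TZVP; the move, +2.2 kcal/mol. Of its class 477 steps are computed alike: for them that move has a median of +2.1 kcal/mol, and eight of ten lie between +1.7 kcal/mol and +2.7 kcal/mol: this step lies inside that span. What to allow for on a next step of this class computed alike: 0.6 kcal/mol around the barrier at M06-2X/def2-TZVP with the class's median added, as in eight of ten or more of these steps. For this step too the sum came within the allowance: 29.8 kcal/mol, 0.1 kcal/mol from its barrier at ωB97M-V/def2-TZVP.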